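Exam question: for the step `C(COc1c(Cl)cc(c([c:1]1)N(C[CH:2]=[CH2:7])C(N1[C@@H](CC(C=C1)=O)c1ccc(cc1)F)=O)Br)O>>c1cc(F)ccc1[C@H]1N(C=CC(=O)C1)C(=O)N1C[C@@H:2]([c:1]2c(c(cc(Br)c12)Cl)OCCO)[CH2:7]`, which bonds change, what does the transition state look like, and how high does the barrier lie?

C2-C1 forms, and C7-C2 drops to a single bond. The step is a closure of a five-membered ring by an aryl radical onto an allyl group. In the reactant, C1 is the ring carbon with the unpaired electron. It stands between the carbon bearing the allyl nitrogen and the carbon bearing the hydroxyethoxy group. Bromine sits on the other neighbour of the nitrogen-bearing carbon, and chlorine sits next to the hydroxyethoxy carbon. C2 is the inner alkene carbon of the allyl group, bonded to the methylene that links it to the nitrogen, and C7 is the terminal carbon. That nitrogen also carries a carbonyl group, which joins it to a six-membered ring bearing a fluorophenyl group. In the product, C2 carries a hydrogen, C1, C7 and the linking methylene, and C7 has the unpaired electron.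

How close are C2 and C1 in the transition state, and how much has the double bond between C7 and C2 stretched? For the double bond, the calculation finds a C7-C2 distance of 1.32 Å at the start of the path. The new contact appears as C2-C1 measuring 2.25 Å at the transition state, with C7-C2 measuring 1.36 Å in the transition structure. Next stand C2-C1 measuring 1.52 Å at the path's end and C7-C2 measuring 1.48 Å in the path's last minimum.

How high does the barrier lie, and where does the step finish? OrbMol v2 (a neural network potential) supplied both energies and geometries. For these energies, values are gas-phase free energy (low modes treated after Grimme, 1 atm and 298 K), measured from the reactant-side minimum. The step has a barrier of 6.1 kcal/mol. It comes with a -27.9 kcal/mol reaction energy, between the minima at either end. The path started from a single initial conformer. The potential was built to copy ωB97M-V/def2-TZVPD.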